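Two bonds have to be made in `C1CC1[N+:8](=[CH2:2])[O-:3].FC(F)(F)[CH:1]=[CH2:4]>>FC(F)(F)[C@@H:1]1[O:3][N:8](C2CC2)[CH2:2][CH2:4]1`: C2-C4 and O3-C1. None of the drawn bonds is broken outright: C2-N8 drops to a single bond and C4-C1 drops to a single bond, while N8-O3 is drawn single on both sides.

The left side holds two molecules. In `[CH2:2]=[N+:8]([O-:3])C1CC1` the methylene carbon C2 is doubly bonded to N8, which carries a formal positive charge and a three-membered carbon ring, and O3 on N8 carries a formal negative charge. In `[CH2:4]=[CH:1]C(F)(F)F` the terminal methylene carbon C4 is doubly bonded to C1, and C1 bears the trifluoromethyl group. C2 joins C4 and O3 joins C1, so a ring of five atoms closes through C1, O3, N8, C2 and C4. That ring stands in `FC(F)(F)[C@H:1]1[CH2:4][CH2:2][N:8](C2CC2)[O:3]1`, with the trifluoromethyl group on C1, next to O3, and the three-membered ring on N8; the formal charges are gone.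

The step drawn here, read from left to right, is a 1,3-dipolar cycloaddition of a nitrone to an alkene. The transition state of this path is endo, and its reacting atoms form a ring of five atoms.

The path is now traced from the reactant end, and two conventions hold for everything below. Here the level is B3LYP-D3(BJ)/def2-SVP in the gas phase, energies are told in electronic energy and a barrier is measured from the complex of the two partners, save where something else is named. The bond orders are of Wiberg's kind, in the IAO basis. The path has a single stage.

On the climb, how far apart do C2 and C4 stand, and O3 and C1, and what energy do they carry there? At 24% of the stretch of the path in which the bonds change, the electronic energy at B3LYP-D3(BJ)/def2-SVP in the gas phase is 5.3 kcal/mol above the complex of the two partners, with C2-C4 at 2.57 Å (bond order 0.12), O3-C1 at 2.41 Å (0.11).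

How high does the path go at the saddle point? The calculation gives a 10.6 kcal/mol barrier at B3LYP-D3(BJ)/def2-SVP in the gas phase, in electronic energy, above the complex of the two partners. Beside it stands a 14.8 kcal/mol barrier at ωB97M-V/def2-TZVP//B3LYP-D3(BJ)/def2-SVP in the gas phase, in electronic energy, above the complex of the two partners.

Where on the path does the transition state lie? The transition state lies at 52% of the stretch of the path in which the bonds change.

How far have the two forming bonds come there in bond order, and is the transition state early or late? At the transition state the two forming bonds stand, on average, at 38% of their change in bond order; under 40% counts as early and over 60% as late, so it is early; the per cent of the stretch measures something else, the place on the way.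

What do C2-C4 and O3-C1 look like on the way down from the saddle point? At 97% of the stretch of the path in which the bonds change, the electronic energy at B3LYP-D3(BJ)/def2-SVP in the gas phase is 17.0 kcal/mol below the complex of the two partners, with C2-C4 at 1.58 Å (bond order 0.96), O3-C1 at 1.60 Å (0.85). From the point at 97% of that stretch the energy has 9.5 kcal/mol yet to fall to the minimum at the product end of the path. The step carries a -26.5 kcal/mol reaction energy at B3LYP-D3(BJ)/def2-SVP in the gas phase, in electronic energy, between the minima at the two ends of the path.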